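Start with what sits on the reacting carbons of `Fc1cc(F)cc([C@@H:4]([CH2:8][CH:1]=[CH2:3])[CH:5]=[CH2:2])c1`. C4 bears the difluorophenyl ring, a vinyl group made of C5 and C2, and the methylene C8. C8 leads on to a second vinyl group, C1 and C3. The two fluorines stand meta to the carbon of the ring that is joined to C4. To reach `Fc1cc(F)cc(/[CH:4]=[CH:5]\[CH2:2][CH2:3][CH:1]=[CH2:8])c1`, C3-C2 forms and C8-C4 breaks. C4-C5 rises to a double bond and so does C1-C8, while C3-C1 drops to a single bond and so does C5-C2. The reacting atoms form a ring of six atoms at the transition state, in a chair shape. In the product the aryl ring is attached to the C4-C5 double bond, drawn cis.

The forecaster reasoned that C4 takes on partial allyl radical character on the way over, which the aryl ring should spread out, so that the climb should be eased against the plain parent diene. It thought the meta fluorines would change hardly anything. The forecaster argued that the cis product puts the aryl group in a pseudoaxial place on the chair, which should take back part of that help. For the reaction energy, the forecaster expected conjugation with the ring and a disubstituted alkene to help the product, but it thought the cis arrangement would twist the styrene unit and leave only part of the benefit.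

A word on bookkeeping: energies are given in electronic energy at ωB97M-V/def2-TZVP//B3LYP-D3(BJ)/def2-SVP in the gas phase, unless something else is named, and a barrier is counted from the reactant at its lowest located minimum. For this saddle point the calculation gives a barrier in electronic energy above the reactant at its lowest located minimum at ωB97M-V/def2-TZVP//B3LYP-D3(BJ)/def2-SVP in the gas phase that comes to 39.2 kcal/mol. The blind forecast of 32.0 kcal/mol for the barrier in electronic energy above the reactant at its lowest located minimum at ωB97M-V/def2-TZVP//B3LYP-D3(BJ)/def2-SVP in the gas phase came out 7.2 kcal/mol too low. The product side comes out with a -1.7 kcal/mol reaction energy in electronic energy between the separate, relaxed molecules of the two sides at ωB97M-V/def2-TZVP//B3LYP-D3(BJ)/def2-SVP in the gas phase. On that energy balance, the blind forecast of -5.0 kcal/mol for the reaction energy in electronic energy between the separate, relaxed molecules of the two sides at ωB97M-V/def2-TZVP//B3LYP-D3(BJ)/def2-SVP in the gas phase came out 3.3 kcal/mol too low.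

The same saddle point can be quoted in other kinds of energy. Zero-point energy is the vibrational energy that a molecule keeps even at absolute zero. Adding it leads to a barrier in electronic energy with zero-point energy above the reactant at its lowest located minimum at ωB97M-V/def2-TZVP//B3LYP-D3(BJ)/def2-SVP in the gas phase that comes to 38.7 kcal/mol. For the thermal terms, going from electronic energy to enthalpy at B3LYP-D3(BJ)/def2-SVP in the gas phase lowers the barrier, counted from the reactant at its lowest located minimum, by 1.3 kcal/mol. Next, going from electronic energy to free energy (harmonic, 1 atm) at B3LYP-D3(BJ)/def2-SVP in the gas phase raises the barrier, counted from the reactant at its lowest located minimum, by 1.1 kcal/mol. With the low modes handled after Grimme, the computed result is a barrier in free energy (low modes after Grimme, 1 atm) above the reactant at its lowest located minimum at ωB97M-V/def2-TZVP//B3LYP-D3(BJ)/def2-SVP in the gas phase that comes to 39.7 kcal/mol. Changing the standard state leaves a barrier in free energy (low modes after Grimme, 1 M) above the reactant at its lowest located minimum at ωB97M-V/def2-TZVP//B3LYP-D3(BJ)/def2-SVP in the gas phase that comes to 39.7 kcal/mol.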